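Both reactions start from the same kind of small ring, and in both a methyl group sits on the same carbon. The acetoxy member runs `CC(=O)O[C@:7]1(C)[CH2:4][CH:3]=[N:5]1>>CC(=O)O/[C:7](C)=[N:5]/[CH:3]=[CH2:4]`, and the phenyl member starts from `C[C@@:7]1(c2ccccc2)[CH2:4][CH:3]=[N:5]1` and ends at `C/[C:7](c1ccccc1)=[N:5]\[CH:3]=[CH2:4]`. Read the labels and the ring is plain: C7, C4, C3 and N5 make up four atoms, with a double bond between C3 and N5. The drawings alone say what must happen. C4-C7 breaks and the ring opens to a chain. C3-N5 drops to a single bond, and C4-C3 and N5-C7 each rise to a double bond.

The one change is the second group on C7: acetoxy, tied through oxygen, in one member, and phenyl, tied through carbon, in the other. C7 loses a bond in this step. The varied group stands directly on that reacting atom. As someone who plans routes around such rings, I have three questions. What does the swap do to the barrier? What happens at C4-C7? Where does each reaction end?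

To begin with the barrier, unless the sentence names something else, read every energy as electronic energy at ωB97M-V/def2-TZVP on geometries from B3LYP-D3(BJ)/def2-SVP in the gas phase and every barrier as measured from the reactant at its lowest located minimum. In the calculation, going from the acetoxy member to the phenyl member raises the barrier in electronic energy above the reactant at its lowest located minimum at ωB97M-V/def2-TZVP//B3LYP-D3(BJ)/def2-SVP in the gas phase by 2.0 kcal/mol, from 33.3 kcal/mol to 35.3 kcal/mol.

Now the transition state of each member. For the bonds, bond orders are Wiberg bond orders in the IAO basis, at B3LYP-D3(BJ)/def2-SVP. C4-C7 is the bond attached to the varied carbon, and the one to look at. How far has it gone at each saddle point? The share of its change in bond order that C4-C7 has made at the transition state of the acetoxy member, 50%, and that at the transition state of the phenyl member, 49%, are about the same. On where each saddle point stands along the path, the transition state is central in both members.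

Past that point lies the open chain, `C=C/N=C(\C)OC(C)=O` for the acetoxy member and `C=C/N=C(\C)c1ccccc1` for the phenyl member. At the end of the step, the reaction energy in electronic energy between the reactant and the product, each at its lowest located minimum at ωB97M-V/def2-TZVP//B3LYP-D3(BJ)/def2-SVP in the gas phase for the acetoxy member, -4.7 kcal/mol, and that for the phenyl member, -5.4 kcal/mol, are about the same. For a second look at the two barriers, the barrier in electronic energy above the reactant at its lowest located minimum at B3LYP-D3(BJ)/def2-SVP in the gas phase for the phenyl member, 30.4 kcal/mol, is higher than that for the acetoxy member, 28.8 kcal/mol.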